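`c1(ccc(C2(CC2)[CH2:2][N:4]([C:3]([CH3:6])=[O:1])[CH3:5])cc1)N1CCc2c(n(-c3ccc(cc3)OC)nc2C(F)(F)F)C1=O`

Groups first. On the carbonyl side, C3 holds O1 and the methyl C6. On the nitrogen side, N4 holds the methyl C5 and the methylene C2, and C2 runs into a quaternary cyclopropane carbon. That cyclopropane carbon sits on a benzene ring, which leads out to a lactam fused to a pyrazole; the pyrazole carries a trifluoromethyl group and a methoxyphenyl ring. Here is the whole molecule: `c1(ccc(C2(CC2)[CH2:2][N:4]([C:3]([CH3:6])=[O:1])[CH3:5])cc1)N1CCc2c(n(-c3ccc(cc3)OC)nc2C(F)(F)F)C1=O`. Watch C3-N4, the link between the acetyl group and the nitrogen. The step is a turn about the bond from carbon to nitrogen of a tertiary amide. The groups on C3 and N4 are the ones to track. A neural network potential named OrbMol v2 produced the energies and coordinates.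

The forecaster reasoned that the barrier came mainly from losing the donation of the nitrogen lone pair into the carbonyl as the plane twisted, with the lone pair ending roughly in the carbonyl plane, the nitrogen pyramidalised and the axis stretched. The branch on C2 looked bulky to the forecaster, but its branching sat an atom away from the nitrogen. The forecaster judged the start the lower rotamer, by only a little, since C2 lay beside O1 and the small C5 faced C6, while the end pushed the branch against C6. Crowding between C6 and the nitrogen substituents was thought to raise the planar form a little and to ease on twisting, which trimmed the barrier. With no polar surroundings to stabilise the polar planar form, the barrier was held below its value in polar media, and the distant aryl and pyrazole parts were given almost no say. The forecaster therefore placed the barrier slightly under that of a simple dimethyl acetamide.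

Now the calculation. C2 and C5 trade places: C2 is on the side of O1 at the start, C5 at the end. The torsions tell the story. The dihedral angle O1-C3-N4-C2 runs from about 15° through 64° at the saddle point to about -170°, and the torsion angle O1-C3-N4-C5 moves from about 175° at the start to -65° at the transition state and to about 0° at the end. At the transition state both groups on N4 lean toward O1, one on each face of the carbonyl plane. On to the nitrogen and its bonds. At the start the total of the bond angles around N4 is 358°, at the transition state about 335°, at the end 359°. C3-N4 passes from 1.37 Å at the start to 1.45 Å in the transition state and to 1.37 Å at the end. The guess of 1.45 Å for the axis at the saddle point met the computed value. The carbonyl side gets a look too. C3-O1 moves from 1.22 Å at the start to 1.20 Å in the transition structure and to 1.22 Å at the end, and at the saddle point C3-C6 is 1.50 Å; it is 1.51 Å at the start and 1.51 Å at the end. Energies next. Barriers start from the starting form, as gas-phase electronic energy, unless said otherwise. Getting over the top takes a 16.5 kcal/mol barrier in electronic energy. The barrier is that of a single initial conformer. Adding thermal terms gives a free energy barrier of 17.0 kcal/mol at 298 K (Grimme's treatment of low modes). End minus start is -0.8 kcal/mol in electronic energy, too little to call one the lower. The free energy of the step at 298 K comes to 0.2 kcal/mol. Housekeeping next. Only one of the two ways over the top was calculated. Scoring the forecast: the guess for the barrier in electronic energy, 16.0 kcal/mol, was 0.5 kcal/mol too low. Last line, on the method. The potential approximates ωB97M-V with def2-TZVPD.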